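Put yourself in the forecaster's seat, with nothing but the two drawings in front of you. The forecaster thought at once of a migration: the nitrogen would leave one carbon and settle on another within the same molecule. Let us first read the structures ourselves, and then return to that reasoning.

The reactant is `C=[N:7][CH:5]1OC[CH2:3][O:2]1`. You see a five-membered ring that holds two oxygen atoms, and between those two oxygens stands C5, which carries the imine nitrogen N7 outside the ring. O2 is one of the ring oxygens, and its other neighbour is the methylene carbon C3. The product is `C=[N:7][CH2:3]CO[CH:5]=[O:2]`, an open chain. What has to happen to get there? C3-N7 forms, C3-O2 breaks, C5-N7 breaks, and C5-O2 rises to a double bond. The reacting atoms C3, O2, C5 and N7 make a ring of four atoms at the transition state.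

Now the reasoning. The forecaster argued that a shift through so small a cycle should be costly, and it reasoned that orbital overlap around the cycle would be poor. Some help was expected from the nitrogen lone pair, which the forecaster pictured as attacking C3. The forecaster thought that C5 would release its nitrogen readily, since the two oxygens next to it could take up positive charge there. With neither solvent nor a second molecule to assist, the barrier was still expected to stay in the range that the forecaster judged typical of four-centre shifts. For the geometry, the forecaster pictured the nitrogen as partly attached to C3 at the top of the path, and it expected C3-O2 to be stretched but a little shorter than the new contact. On the position of the saddle point, the forecaster reasoned that a strong driving force would pull it toward the reactant side, while the need to bring the nitrogen close before C5 lets go would push it the other way. The forecaster concluded that the two pulls would balance and that the transition state would be central.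

So much for the expectation; now to the calculation, starting with the geometry. How close has the nitrogen come? The optimised saddle point has C3-N7 at 2.16 Å at the transition state, and the forecast of 2.00 Å for C3-N7 came out 0.16 Å too short. Its partner on the same carbon comes next. You start from C3-O2 at 1.42 Å at the reactant end of the path, and at the top of the path you find C3-O2 at 2.23 Å at the transition state. The forecast of 1.95 Å for C3-O2 came out 0.28 Å too short. The guess that C3-O2 would be a little shorter than the new contact does not hold: at the saddle point it is longer than C3-N7. And the third bond, the one from C5 to the nitrogen? It goes from C5-N7 at 1.45 Å at the reactant end of the path to C5-N7 at 1.48 Å at the transition state. The motion across the top is described by a single imaginary frequency of 497i cm-1; within it, C3-O2 makes up 52% of the stretching of the three forming and breaking bonds in the imaginary mode, C3-N7 makes up 46% of the stretching of the three forming and breaking bonds in the imaginary mode and C5-N7 makes up 2% of the stretching of the three forming and breaking bonds in the imaginary mode.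

How high is the climb? A word on conventions: barriers are counted from the minimum at the reactant end of the path; unless something else is named they are given in electronic energy, in the gas phase, at ωB97M-V/def2-TZVP//B3LYP-D3(BJ)/def2-SVP. The computed path has a barrier in electronic energy above the minimum at the reactant end of the path at ωB97M-V/def2-TZVP//B3LYP-D3(BJ)/def2-SVP in the gas phase that comes to 75.7 kcal/mol. On this number, the blind forecast of 45.0 kcal/mol for the barrier in electronic energy above the minimum at the reactant end of the path at ωB97M-V/def2-TZVP//B3LYP-D3(BJ)/def2-SVP in the gas phase came out 30.7 kcal/mol too low. Across the whole step you get a reaction energy of -10.2 kcal/mol in electronic energy between the minima at the two ends of the path at ωB97M-V/def2-TZVP//B3LYP-D3(BJ)/def2-SVP in the gas phase.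

One question remains: where along the way does the saddle point stand? For that you need bond orders, and the bond orders are of Wiberg's kind, in the IAO basis and the charges are IAO charges, at B3LYP-D3(BJ)/def2-SVP. Take the bonds one at a time. C3-O2 has covered 63% of the way to its product bond order at the transition state, and C3-N7 has covered 38% of the way to its product bond order. C5-N7 has covered 10% of the way to its product bond order. As an overall figure, the three forming and breaking bonds have made 37% of their change in bond order on average. As to the position, the blind forecast that the transition state would be central does not hold: the saddle point is early.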